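A methoxy group, a protonated carbonyl group and a trifluoromethyl group sit on or next to the reacting atoms of `C[O:1][C:6](=[CH2:8])[C:4](=[OH+])/[CH:3]=[CH:5]/C(F)(F)F>>C[O:1][C+:6]1[CH2:8][C@@H:5](C(F)(F)F)[CH:3]=[C:4]1O`. The step drawn here, read from left to right, is a Nazarov cyclisation.

Where does each group stand along the chain? The reactant is a cation with its formal positive charge on the carbonyl oxygen, which also carries a hydrogen. That carbonyl carbon is C4, and it stands in the middle of the chain with a carbon-carbon double bond on each side. On one side lies C6, which bears the methoxy group through O1 and is doubly bonded to the methylene end C8. On the other side lies C3, which bears one hydrogen and is doubly bonded to C5. C5 bears one hydrogen and the trifluoromethyl group.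

Which bond is new? C8-C5 forms, and it joins the two ends of the chain: the methylene carbon C8 and the carbon C5 that holds the trifluoromethyl group. No atom leaves the molecule.

What becomes of the double bonds? C8-C6 drops to a single bond, and C3-C5 drops to a single bond. C4-C3 rises to a double bond.

What is new in the product `C[O:1][C+:6]1[CH2:8][C@@H:5](C(F)(F)F)[CH:3]=[C:4]1O`? It holds a five-membered ring made of carbon alone. C5 is now a stereocentre in that ring, the oxygen on C4 is a neutral hydroxy group, and the formal positive charge stands on C6, beside the methoxy group.

Both barriers are electronic energies in the gas phase, counted from the reactant at its lowest located minimum, on geometries from B3LYP-D3(BJ)/def2-SVP.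

24.3 kcal/mol at B3LYP/def2-SVP, 22.5 kcal/mol at B3LYP-D3(BJ)/def2-SVP: this step's barrier moves by -1.8 kcal/mol between the two. That move has a median of -1.5 kcal/mol in its class (130 steps computed alike) and runs from -2.3 kcal/mol to -0.6 kcal/mol in eight of ten: this step lies inside that span. In eight of ten or more of these steps the class's median, added to the barrier at B3LYP/def2-SVP, gave the barrier at B3LYP-D3(BJ)/def2-SVP to within 0.9 kcal/mol: on a next step of the class computed alike allow for that much. For this step too the sum came within the allowance: 22.8 kcal/mol, 0.3 kcal/mol from its barrier at B3LYP-D3(BJ)/def2-SVP; without the median added the miss is 1.8 kcal/mol; this step is itself among the 130 steps counted.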